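The bonds to be made and broken are read from `C1O[C@H]2[C@H:9]3[O:6][C@@H]1[C@@H:2]23>>C1O[C@H]2[C-:9]=[O+:6][C@@H]1[CH2:2]2`: C2-H9 forms, C9-H9 and C9-C2 break, and C9-O6 rises to a double bond. A class means here the same pattern of bonds that form, break or change their order, between the same elements; its members are steps of two public data sets, computed anew.

What is the reactant? It is a neutral tricyclic molecule of five carbons and two oxygens, and all seven of these atoms are ring atoms. One oxygen is O6; the other stands in a bridge with a methylene group.

Which atoms surround C9? C9 carries H9, O6, C2 and a ring carbon that also bears the second oxygen. C9, C2 and that ring carbon form a three-membered ring. O6 leads from C9 to a further ring carbon, which bears the methylene group and is bonded to C2; C9, O6, this carbon and C2 form a four-membered ring.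

What sits at C2? C2 carries one hydrogen and is bonded to C9 and to both of those ring carbons. Neither C2 nor C9 bears a substituent outside the ring system. The oxygen-methylene bridge joins the two ring carbons, and with C2 it makes up a five-membered ring.

Which rings does the step open? C9-C2 is the edge common to the three-membered and four-membered rings, and both open in this step. The five-membered ring through the bridge stays as drawn.

What is new in the product? It is a bicyclic molecule with a new five-membered ring of C9, O6, C2 and the two ring carbons. C2 has become a methylene bridge, bearing the former H9 beside its own hydrogen. C9 bears no hydrogen and a formal negative charge, and O6, doubly bonded to it, bears a formal positive charge.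

Gas phase, electronic energies, barriers from the minimum at the reactant end of the path; the geometries come from B3LYP-D3(BJ)/def2-SVP. 60.2 kcal/mol at B3LYP/def2-SVP, 60.0 kcal/mol at B3LYP-D3(BJ)/def2-SVP: this step's barrier moves by -0.2 kcal/mol between the two. Over 223 steps of the class, computed alike, that change has a median of -0.3 kcal/mol; its middle eight tenths run from -0.6 kcal/mol to +0.2 kcal/mol: this step lies inside that span. The class's median move, -0.3 kcal/mol, is small: what counts on a next step of this class computed alike is the allowance: the barrier at B3LYP/def2-SVP with the median added came within 0.5 kcal/mol of the barrier at B3LYP-D3(BJ)/def2-SVP in eight of ten or more of these steps. For this step the sum is 59.9 kcal/mol and the barrier at B3LYP-D3(BJ)/def2-SVP 60.0 kcal/mol: 0.1 kcal/mol apart, within the allowance; with nothing added the two barriers lie 0.2 kcal/mol apart; this step is itself among the 223 steps counted.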